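Look at the starting molecule with me, `O[C@H]1C[N:9]2[C@H]1[CH2:6]2`. What sits on and around the reacting atoms? N9 is a bridgehead nitrogen shared by two fused rings, one of three atoms and one of four. It carries no hydrogen. C6 is the methylene carbon of the three-membered ring, bonded directly to N9 and to the ring-fusion carbon. H6 is one of the hydrogens on C6. The hydroxyl group stands on a carbon of the four-membered ring, next to the ring-fusion carbon and away from C6 and N9.

Now read the product, `O[C@H]1C[NH+:9]2[C@H]1[CH-:6]2`. What has changed? H6 has gone from carbon to the neighbouring nitrogen. The bond C6-H6 breaks, and the bond N9-H6 forms. The ring skeleton is drawn as it was. N9 now bears a formal positive charge, and C6 a formal negative one, on two atoms that are bonded to each other.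

That leaves you with questions which the drawing cannot answer. How high is the barrier for moving H6 across? And how far does the number depend on the level at which you ask for it? A word on conventions before any energy: what follows is electronic energy at B3LYP-D3(BJ)/def2-SVP in the gas phase wherever nothing else is named, with each barrier counted from the minimum at the reactant end of the path. The saddle point and the minima on both sides of it were optimised there, and every other level is a single point on those geometries.

Take the barriers one level after another: on the geometries optimised at B3LYP-D3(BJ)/def2-SVP, the saddle point's and those of the minima on both sides, the barrier in electronic energy above the minimum at the reactant end of the path in the gas phase comes to 65.3 kcal/mol at B3LYP-D3(BJ)/def2-SVP, 65.7 kcal/mol at B3LYP/def2-SVP and 66.8 kcal/mol at M06-2X/def2-TZVP.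

What about the energy of the charge-separated product? With the geometry's own level you get a 46.5 kcal/mol reaction energy in electronic energy between the minima at the two ends of the path at B3LYP-D3(BJ)/def2-SVP in the gas phase. Leaving the dispersion term out yields a 47.1 kcal/mol reaction energy in electronic energy between the minima at the two ends of the path at B3LYP/def2-SVP//B3LYP-D3(BJ)/def2-SVP in the gas phase. The third level returns a 46.7 kcal/mol reaction energy in electronic energy between the minima at the two ends of the path at M06-2X/def2-TZVP//B3LYP-D3(BJ)/def2-SVP in the gas phase.

Now the shifts of the barrier. As for the dispersion term, at B3LYP-D3(BJ)/def2-SVP, in electronic energy, the D3(BJ) dispersion term moves the barrier, counted from the minimum at the reactant end of the path, by 0.4 kcal/mol, which counts as about the same. And for the remaining level, set against B3LYP-D3(BJ)/def2-SVP, M06-2X/def2-TZVP//B3LYP-D3(BJ)/def2-SVP raises the barrier, counted from the minimum at the reactant end of the path, by 1.5 kcal/mol, both in electronic energy in the gas phase.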